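`CO/[C:4](=[N:8]\C)[N-:2][N+:7]#[C:3]c1ccccc1Cl`

One bond has to be made, C3-N8, and no bond has to break outright: `CO/[C:4](=[N:8]\C)[N-:2][N+:7]#[C:3]c1ccccc1Cl>>CO[c:4]1[n:8](C)[c:3](-c2ccccc2Cl)[n:7][n:2]1`. As drawn, from left to right, this step is a ring closure of an N-imidoyl nitrile imine to a 4H-1,2,4-triazole. The reactant is `C/[N:8]=[C:4](/[N-:2][N+:7]#[C:3]c1ccccc1Cl)OC`, and it is easiest to read along its chain. C3 carries an ortho-chlorophenyl group and is joined by a triple bond to N7, which has a formal positive charge. N7 is singly bonded to N2, which has a formal negative charge. N2 is singly bonded to C4. C4 carries a methoxy group through its oxygen and is double bonded to N8, and N8 carries a methyl group. C3 and N8 are the two ends of this five-atom stretch, so a bond between them closes a ring. Written with localised double bonds, the product needs three further changes. C4-N8 drops to a single bond. N2-C4 rises to a double bond. C3-N7 goes from a triple bond to a double bond. The product is `CO[c:4]1[n:2][n:7][c:3](-c2ccccc2Cl)[n:8]1C`, a neutral five-membered ring of two carbons and three nitrogens, in which N8 now bears C3, C4 and its methyl group. Electronic energies in the gas phase, barriers from the reactant at its lowest located minimum; both levels on geometries from B3LYP-D3(BJ)/def2-SVP. At B3LYP/def2-SVP this step's barrier is 8.0 kcal/mol, at B3LYP-D3(BJ)/def2-SVP 6.3 kcal/mol: a move by -1.7 kcal/mol. The moves of 65 steps computed alike in its class have the median -1.5 kcal/mol; eight of ten are found in the span from -1.7 kcal/mol to -1.1 kcal/mol: this step lies at the lower edge of that span. Take the barrier at B3LYP/def2-SVP of a next step computed alike and add the median of its class; the barrier at B3LYP-D3(BJ)/def2-SVP should lie within 0.4 kcal/mol of that: for eight of ten or more of the counted steps the allowance was enough. This step's own barriers, 8.0 kcal/mol at B3LYP/def2-SVP and 6.3 kcal/mol at B3LYP-D3(BJ)/def2-SVP, differ by 1.7 kcal/mol; the sum with the median, 6.5 kcal/mol, is 0.2 kcal/mol off, within the allowance. This step is itself among the 65 steps counted.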